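`c1ccc([N+:2](=[CH2:7])[O-:9])cc1.CC(=O)[C:6]#[CH:5]`

Five atoms make up the ring I have to watch: O9, N2, C7, C6 and C5. I write the reaction out so that I can see them: `c1ccc([N+:2](=[CH2:7])[O-:9])cc1.CC(=O)[C:6]#[CH:5]>>CC(=O)[C:6]1=[CH:5][O:9][N:2](c2ccccc2)[CH2:7]1`. As drawn, from left to right, this step is a 1,3-dipolar cycloaddition of a nitrone to an alkyne.

I read the left side. In the first partner, `[CH2:7]=[N+:2]([O-:9])c1ccccc1`, N2 carries the phenyl ring and a formal positive charge. N2 is double bonded to C7, a methylene end. N2 is also single bonded to O9, and O9 carries a formal negative charge. In the second partner, `[CH:5]#[C:6]C(C)=O`, C6 and C5 share a triple bond. C6 carries the acetyl group. C5 carries a hydrogen. Those are the ends I have to join.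

Now the right side, `CC(=O)[C:6]1=[CH:5][O:9][N:2](c2ccccc2)[CH2:7]1`. I walk round the new ring. O9 is bonded to N2 and to C5. C5 is double bonded to C6. C6 is bonded to C7, and C7 is bonded back to N2. The phenyl ring stays on N2, and the acetyl group stays on C6. The formal charges are gone. So two bonds form: C7-C6 and O9-C5. C7-N2 drops to a single bond. C6-C5 drops to a double bond.

That settles the drawing. What it leaves open is energy and position. Before any number I fix my terms. Unless the sentence names something else, read every energy as electronic energy at B3LYP-D3(BJ)/def2-SVP in the gas phase and every barrier as measured from the complex of the two partners. Bond orders are Wiberg bond orders in the IAO basis.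

Now I walk from the reactant end. I keep my eye on C7 and C6, and on O9 and C5. 26% of the way along the stretch of the path in which the bonds change, the electronic energy at B3LYP-D3(BJ)/def2-SVP in the gas phase lies 10.7 kcal/mol above the complex of the two partners; C7-C6 measures 2.47 Å (bond order 0.16), O9-C5 measures 2.12 Å (0.25).

Where does the transition state lie? The transition state comes at 35% of the stretch of the path in which the bonds change. How high does that saddle point stand? The calculation gives a barrier of 11.7 kcal/mol in electronic energy above the complex of the two partners at B3LYP-D3(BJ)/def2-SVP in the gas phase. A second computed value goes right beside it: a barrier of 13.9 kcal/mol in electronic energy above the complex of the two partners at ωB97M-V/def2-TZVP//B3LYP-D3(BJ)/def2-SVP in the gas phase.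

How far have the two forming bonds come at that saddle point? Early or late is judged here by the bond orders: on average the two forming bonds have come 29% of their way at the transition state (early under 40%, late over 60%), which makes it early; the place on the way, in per cent of the stretch, is a second measure. The path has a single stage.

I go on along the same two contacts, C7-C6 and O9-C5. 50% of the way along the stretch of the path in which the bonds change, the electronic energy at B3LYP-D3(BJ)/def2-SVP in the gas phase lies 7.0 kcal/mol above the complex of the two partners; C7-C6 measures 2.10 Å (bond order 0.50), O9-C5 measures 1.79 Å (0.62). The point at 50% of that stretch is not the path's end: its energy stands 59.1 kcal/mol above the minimum at the product end of the path. In the calculation the step has a -52.1 kcal/mol reaction energy in electronic energy between the minima at the two ends of the path at B3LYP-D3(BJ)/def2-SVP in the gas phase.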